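`CCC=[C:3]=[O:1].C[C:7](F)=[C:2]=O`

Two bonds have to be made: C7-C3 forms, and C2-O1 forms. Nothing breaks outright. Two double bonds are reduced instead: C7-C2 drops to a single bond, and C3-O1 drops to a single bond.

Where do these atoms come from? One ketene, `CCC=[C:3]=[O:1]`, brings C3 and O1. The other, `C[C:7](F)=[C:2]=O`, brings C2 and C7, and C7 carries a methyl group and a fluorine. The product, `CC/C=[C:3]1/[O:1][C:2](=O)[C@:7]1(C)F`, has a four-membered ring of C3, O1, C2 and C7. C3 keeps an exocyclic double bond, and C2 keeps its carbonyl oxygen.

The step drawn here, read from left to right, is a [2+2] cycloaddition of two ketenes to a 4-alkylidene beta-lactone (the diketene type).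

On which structures do the energies rest? The saddle point and the minima on both sides were optimised at B3LYP-D3(BJ)/def2-SVP, and every other level here is a single point on those structures.

How high is the barrier at each level, and how far does each figure stand from that of the level of the geometry? Energies are given in electronic energy at B3LYP-D3(BJ)/def2-SVP in the gas phase, unless something else is named, and a barrier is counted from the separated molecules. The calculation assigns the step a 14.3 kcal/mol barrier in electronic energy above the separated molecules at B3LYP-D3(BJ)/def2-SVP in the gas phase.

What do the single points make of the same saddle point? Two of them share a basis set. The first of these yields an 18.9 kcal/mol barrier in electronic energy above the separated molecules at B3LYP/6-31G(d)//B3LYP-D3(BJ)/def2-SVP in the gas phase. The second yields a 15.0 kcal/mol barrier in electronic energy above the separated molecules at M06-2X/6-31G(d)//B3LYP-D3(BJ)/def2-SVP in the gas phase. A third single point, on the basis set of the geometry, brings a 12.8 kcal/mol barrier in electronic energy above the separated molecules at PBE0-D3(BJ)/def2-SVP//B3LYP-D3(BJ)/def2-SVP in the gas phase. The fourth, on a basis set of its own, comes to a 19.9 kcal/mol barrier in electronic energy above the separated molecules at ωB97X-D/def2-TZVP//B3LYP-D3(BJ)/def2-SVP in the gas phase.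

How far apart in energy do the two sides of the step lie? The level of the geometry has a reaction energy of -41.3 kcal/mol in electronic energy between the separate, relaxed molecules of the two sides at B3LYP-D3(BJ)/def2-SVP in the gas phase. The same order of single points opens with a reaction energy of -38.2 kcal/mol in electronic energy between the separate, relaxed molecules of the two sides at B3LYP/6-31G(d)//B3LYP-D3(BJ)/def2-SVP in the gas phase. Next stands a reaction energy of -46.9 kcal/mol in electronic energy between the separate, relaxed molecules of the two sides at M06-2X/6-31G(d)//B3LYP-D3(BJ)/def2-SVP in the gas phase. The third single point has a reaction energy of -48.8 kcal/mol in electronic energy between the separate, relaxed molecules of the two sides at PBE0-D3(BJ)/def2-SVP//B3LYP-D3(BJ)/def2-SVP in the gas phase. The fourth closes the series with a reaction energy of -41.1 kcal/mol in electronic energy between the separate, relaxed molecules of the two sides at ωB97X-D/def2-TZVP//B3LYP-D3(BJ)/def2-SVP in the gas phase.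

That leaves the distance of each barrier from the one at the level of the geometry. For the first single point, set against B3LYP-D3(BJ)/def2-SVP, B3LYP/6-31G(d)//B3LYP-D3(BJ)/def2-SVP raises the barrier, counted from the separated molecules, by 4.7 kcal/mol, both in electronic energy in the gas phase. For the second, set against B3LYP-D3(BJ)/def2-SVP, M06-2X/6-31G(d)//B3LYP-D3(BJ)/def2-SVP moves the barrier, counted from the separated molecules, by 0.7 kcal/mol, which counts as about the same, both in electronic energy in the gas phase. For the third, set against B3LYP-D3(BJ)/def2-SVP, PBE0-D3(BJ)/def2-SVP//B3LYP-D3(BJ)/def2-SVP lowers the barrier, counted from the separated molecules, by 1.5 kcal/mol, both in electronic energy in the gas phase. For the fourth, set against B3LYP-D3(BJ)/def2-SVP, ωB97X-D/def2-TZVP//B3LYP-D3(BJ)/def2-SVP raises the barrier, counted from the separated molecules, by 5.6 kcal/mol, both in electronic energy in the gas phase.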